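Which bonds have to be made and broken in `COC[C:1](C)(C)[c:5]1[n:3][o:4][c:7](=O)[o:6]1>>COC[C:1](C)(C)[N:3]=[C:5]=[O:6].O=[C:7]=[O:4]`? The step drawn here, read from left to right, is a loss of carbon dioxide from a dioxazolone to an isocyanate (the Lossen type). You make one bond, C1-N3, and you break three: C1-C5, N3-O4 and C7-O6. What is the molecule on the left? It is a five-membered ring of C5, N3, O4, C7 and O6. C5 stands between N3 and O6 and carries the side chain through C1. C7 stands between O4 and O6 and carries a carbonyl oxygen outside the ring. What sits on C1? You find two methyl groups and a methoxymethyl group there, and no hydrogen. Which atom changes its partner? C1 passes from C5 to N3. Now look at the right side, where you have two separate molecules. One is the isocyanate, in which N3 carries C1 and is doubly bonded to C5, and C5 is doubly bonded to O6. The other is carbon dioxide, made of C7, O4 and the carbonyl oxygen from the ring's outside. How are the ring atoms shared out? The isocyanate has N3, C5 and O6, and carbon dioxide has O4 and C7. C5-O6 rises to a double bond, and O4-C7 rises to a double bond too. Only the level of the energy changes: the geometries are those of B3LYP-D3(BJ)/def2-SVP; the comparison is of electronic energies in the gas phase; a reaction energy is the difference between the separate, relaxed molecules of the two sides. The reaction energy of this step is -42.2 kcal/mol at B3LYP-D3(BJ)/def2-SVP, -46.5 kcal/mol at B3LYP-D3(BJ)/def2-TZVP; the shift is -4.3 kcal/mol. Among the 256 steps counted for this class, the median shift is -3.9 kcal/mol, with eight of ten between -4.5 kcal/mol and -3.5 kcal/mol; this step is among those counted and lies inside that span. For a further step of this class, take 3.9 kcal/mol off the value at B3LYP-D3(BJ)/def2-SVP, and the result estimates its reaction energy at B3LYP-D3(BJ)/def2-TZVP, with a margin of 0.6 kcal/mol, as far as that span reaches from the median; it is the shift's spread that the margin measures: how near either level comes to the true value is another matter. For this step the rule yields -42.2 kcal/mol less 3.9 kcal/mol, that is -46.1 kcal/mol; at B3LYP-D3(BJ)/def2-TZVP the calculation gives -46.5 kcal/mol; 0.4 kcal/mol apart, inside the margin.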